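The tert-butyl member is drawn as `CC(C)(C)[C+]([CH:4]=[CH2:2])[CH:1]=[CH2:5]>>CC(C)(C)C1=[CH:1][CH2:5][CH2:2][CH+:4]1`, and the 4-chlorophenyl member as `Clc1ccc([C+]([CH:4]=[CH2:2])[CH:1]=[CH2:5])cc1>>Clc1ccc(C2=[CH:1][CH2:5][CH2:2][CH+:4]2)cc1`. Read from left to right, both reactions drawn here are of one class: each is a 4 pi electrocyclic ring closure of a pentadienyl cation.

The reacting carbon skeleton stays the same in both members: a central cationic carbon, unlabelled, carries two vinyl arms. One arm consists of C4 and C2, the other of C1 and C5, with C4 and C1 bonded to the central carbon and C2 and C5 as the terminal methylene carbons. In both reactions, one new bond forms between these two ends, C2-C5, and no bond is broken outright. C2-C4 drops to a single bond, and C1-C5 drops to a single bond. In the product, a double bond joins the central carbon to C1, and the formal positive charge stands on C4. The one group that is changed is the substituent on the central carbon: a tert-butyl group in the tert-butyl member and a 4-chlorophenyl group, joined through the ring carbon opposite the chlorine, in the 4-chlorophenyl member. This central carbon is neither C2 nor C5; it stands next to C1 and C4, two bonds from each end of the new bond. Each product is a cation with a five-membered ring that holds one double bond and one cationic ring carbon. The substituent stays on its carbon, now a ring atom of that double bond and a neighbour of C4.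

Which barrier is the lower is said only for gaps over 1.0 kcal/mol; the level and the medium stay the same throughout: B3LYP-D3(BJ)/def2-SVP, in the gas phase; both members' barriers are counted from the reactant at its lowest located minimum; each structure is optimised at B3LYP-D3(BJ)/def2-SVP, and the harmonic frequencies are computed on it at the same level; for the free energies every molecule counts as an ideal gas at 1 atm and 298.15 K. In electronic energy, the tert-butyl member has a barrier of 7.8 kcal/mol and the 4-chlorophenyl member one of 15.1 kcal/mol: the tert-butyl member has the lower barrier, by 7.3 kcal/mol. In free energy one finds a barrier of 7.9 kcal/mol for the tert-butyl member and of 15.0 kcal/mol for the 4-chlorophenyl member; between the two lies a gap of 7.1 kcal/mol, the tert-butyl member being the lower. The barriers move by +0.1 kcal/mol for the tert-butyl member and by -0.1 kcal/mol for the 4-chlorophenyl member between electronic energy and free energy; the gap, the 4-chlorophenyl member's barrier less the tert-butyl member's, goes from +7.3 kcal/mol to +7.1 kcal/mol: a move of 0.2 kcal/mol. Over 45 counted pairs, made of 32 reactions of this class, a gap moves by 0.2 kcal/mol in the median where a barrier moves by 0.1 kcal/mol (sizes alone), and by 0.7 kcal/mol or less in eight pairs of ten; counted over the 40 pairs whose gap is called in electronic energy: the same order in free energy in 38, the other order in none, too close to call in 2; the count takes in this pair too. Should a further pair of this class come up, take the gap in electronic energy as the estimate of the gap in free energy, usually to within 0.7 kcal/mol; a barrier by itself moves by 0.1 kcal/mol in the median, no further than a gap (0.2 kcal/mol); none of these numbers says how accurate the harmonic treatment is. With 0.2 kcal/mol, the move of this pair's gap lies within the allowance of 0.7 kcal/mol; the order of the two holds, with the tert-butyl member the lower in electronic energy as in free energy.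

How often such an estimate holds was counted on some computed cases of the class; for further cases it may hold less often.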